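Let us begin with what the forecaster could see: the structures, the bonds that change, the level and the medium. It could see no number of the calculation. On the board we write the reaction as drawn, `[H]/[N:6]=[CH:8]\CC(C)(O)[CH3:1].[H][H]>>CC(O)(C[CH2:8][NH2:6])[CH3:1]`. Here partner A is `[H][H]`, which bears Ha and Hb, and partner B is `[H]/[N:6]=[CH:8]\CC(C)([CH3:1])O`, which bears C1, H1, N6 and C8.

Now we read the drawing. C1 is a methyl carbon on the carbon bearing the hydroxyl group, and it carries H1. A methylene links that hydroxyl-bearing carbon to C8, which is doubly bonded to N6. Three bonds form: C1-Hb, N6-Ha and C8-H1. Two break: Ha-Hb and C1-H1. C8-N6 drops to a single bond. Walk from C1 through Hb, Ha, N6, C8 and H1 back to C1, and the reacting atoms form a ring of six atoms.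

The forecaster reasoned that tearing partner A apart with no polar activator would be costly. It expected a carbon-to-carbon hydrogen shift in the same event to drive the cost up further, with the methyl carbon five-coordinate for a moment. It thought the chain would have to bring C1 close enough to C8 for H1 to bridge them. The forecaster inferred its barrier from these costs. The forecaster reasoned that bond breaking and bond making would be balanced, so the transition state should be central. It expected C1-Hb to be still long there, and it expected C1-H1 to be already stretched.

Let us turn to the calculation. The level is ωB97M-V/def2-TZVP//B3LYP-D3(BJ)/def2-SVP in the gas phase and the energies are given in electronic energy, unless something else is named; a barrier is counted from the separated molecules. We write the climb on the board as a barrier in electronic energy above the separated molecules at ωB97M-V/def2-TZVP//B3LYP-D3(BJ)/def2-SVP in the gas phase that comes to 83.7 kcal/mol. The blind forecast of 95.0 kcal/mol for the barrier in electronic energy above the separated molecules at ωB97M-V/def2-TZVP//B3LYP-D3(BJ)/def2-SVP in the gas phase came out 11.3 kcal/mol too high.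

Now we look at the saddle point itself, which carries a single imaginary frequency of 2043i cm-1. Along the path the bonds change in one stage. We begin at C1, where Hb arrives. The optimised structure has C1-Hb at 1.70 Å at the transition state. The forecast of 1.55 Å for C1-Hb came out 0.15 Å too short.

Next comes the hydrogen that leaves the same carbon. Here we have C1-H1 at 1.10 Å at the reactant end of the path and then C1-H1 at 1.38 Å at the transition state. The forecast of 1.40 Å for C1-H1 came out 0.02 Å too long, which counts as a hit.

We still owe the board three contacts. The hydrogen molecule opens with Ha-Hb at 0.77 Å at the reactant end of the path and stands at Ha-Hb at 0.96 Å at the transition state. On the imine side the saddle point has N6-Ha at 1.32 Å and C8-H1 at 1.35 Å. The amine that comes out has N6-Ha at 1.02 Å at the product end of the path, C8-H1 at 1.10 Å and C1-Hb at 1.10 Å.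

One convention goes on the board next. The bond orders are of Wiberg's kind, in the IAO basis and the charges are IAO charges, at B3LYP-D3(BJ)/def2-SVP. Charge is the first thing we mark. Partner A has given up 0.06 e of charge at the transition state, and partner B has taken up 0.06 e of charge at the transition state. On the imine carbon we note a charge of 0.05 e on C8 at the reactant end of the path and a charge of -0.10 e on C8 at the transition state. At the methyl carbon we note a charge of -0.40 e on C1 at the reactant end of the path and a charge of -0.35 e on C1 at the transition state.

Now the bond orders. For the two bonds that break, the bond order of Ha-Hb at the transition state, 0.47, and that of C1-H1, 0.47, are about the same. For the new bonds at nitrogen and at the imine carbon, the bond order of N6-Ha at the transition state, 0.47, and that of C8-H1, 0.46, are about the same. For the new bond at the methyl carbon, the bond order of C1-Hb at the transition state, 0.32, is smaller than that of N6-Ha, 0.47. The imine link stands at C8-N6 with a bond order of 1.36 at the transition state.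

How far has each bond come? Ha-Hb has made 52% of its change in bond order, and C1-H1 has made 51% of its change in bond order. N6-Ha has made 51% of its change in bond order, and C8-H1 has made 49% of its change in bond order. C1-Hb has made 33% of its change in bond order. At the transition state, N6-Ha is further along than C1-Hb. The several forming and breaking bonds have made 47% of their change in bond order on average at the transition state, and the structure has a synchronicity of 0.92 at the transition state. The blind forecast that the transition state would be central holds: the saddle point is central.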